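`C1CCC([C@@H:7]([CH:3]=[CH2:2])[S:5][C:6]#[N:8])C1>>C1CCC(/[CH:7]=[CH:3]/[CH2:2][N:8]=[C:6]=[S:5])C1`

`c1coc([C@@H:7]([CH:3]=[CH2:2])[S:5][C:6]#[N:8])c1>>c1coc(/[CH:7]=[CH:3]/[CH2:2][N:8]=[C:6]=[S:5])c1`

The two reactions drawn here belong to one class: read from left to right, each is a [3,3]-sigmatropic rearrangement of an allylic cyanate or thiocyanate to an isocyanate or isothiocyanate.

One change separates the two structures: the group on C7. In the cyclopentyl member it is a saturated carbon ring of five atoms, joined through one ring carbon. In the 2-furyl member it is a ring of four carbons and one oxygen, joined through the ring carbon next to that oxygen. Everything else in the drawings is shared. Each reactant is an allylic thiocyanate: C7 carries one hydrogen, the group, S5 and the vinyl carbon C3; C3 is double-bonded to the terminal C2; S5 is bonded to C6, and C6 is triple-bonded to N8.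

Bond changes, for both members: N8-C2 forms and S5-C7 breaks. Along the chain, C7-C3 rises to a double bond, C3-C2 drops to a single bond, C6-S5 rises to a double bond, and N8-C6 drops to a double bond. At the transition state the reacting atoms form a ring of six atoms: C2, C3, C7, S5, C6, N8. The group stands directly on C7, an atom whose bond to S5 is lost. Each product is an isothiocyanate: C2 is a methylene carbon bonded to N8, N8-C6 and C6-S5 are both drawn double, and the group sits on the alkene carbon C7, drawn trans to C2 across C7-C3.

Either member's barrier starts from the reactant at its lowest located minimum; each structure is the one optimised at B3LYP-D3(BJ)/def2-SVP, whatever the level of its energy; at 1.0 kcal/mol or less a gap counts as too close to call; all barriers here are electronic energies in the gas phase.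

For the cyclopentyl member the barrier at B3LYP-D3(BJ)/def2-SVP is 16.3 kcal/mol, for the 2-furyl member it is 9.1 kcal/mol, a gap of 7.2 kcal/mol with the 2-furyl member as the lower.

The cyclopentyl member comes to a barrier of 24.8 kcal/mol at ωB97M-V/def2-TZVP, the 2-furyl member to one of 20.4 kcal/mol: the 2-furyl member has the lower barrier, by 4.4 kcal/mol.

From B3LYP-D3(BJ)/def2-SVP to ωB97M-V/def2-TZVP the cyclopentyl member's barrier moves by +8.5 kcal/mol and the 2-furyl member's by +11.3 kcal/mol; the gap between the two, counted as the 2-furyl member's barrier less the cyclopentyl member's, changes from -7.2 kcal/mol to -4.4 kcal/mol, by 2.8 kcal/mol.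

Taking the counted pairs of the class together, 206 pairs of 148 reactions, the median size of a barrier's move is 5.0 kcal/mol, that of a gap's move 0.7 kcal/mol; 1.5 kcal/mol or less is the move of eight gaps in ten; counted over the 141 pairs whose gap is called at B3LYP-D3(BJ)/def2-SVP: the same order at ωB97M-V/def2-TZVP in 126, the other order in none, too close to call in 15; this pair is one of those counted.

Where a further pair of the class comes in, the gap at B3LYP-D3(BJ)/def2-SVP carries over to ωB97M-V/def2-TZVP as it is, within 1.5 kcal/mol in eight cases of ten; a barrier by itself moves by 5.0 kcal/mol in the median, at least twice as far as a gap (0.7 kcal/mol); how true either level is lies outside these numbers.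

This pair's gap moves by 2.8 kcal/mol, beyond the allowance of 1.5 kcal/mol; the 2-furyl member has the lower barrier at B3LYP-D3(BJ)/def2-SVP and at ωB97M-V/def2-TZVP alike: the order holds.

How often such an estimate holds was counted on some computed cases of the class; for further cases it may hold less often.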